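The forecaster's first thought starts from the drawn step, `C[C@H:7]1[CH:1]=[C:9](c2ccccc2F)[CH2:6][C:3]1=[O:4]>>C/[CH:7]=[CH:1]\[C:9](c1ccccc1F)=[CH2:6].[C-:3]#[O+:4]`. The forecaster pictured the ketone carbon C3 as a bridge between C7 and C6, across the ring from the double bond between C1 and C9. The reactant holds a five-membered ring. C7 carries the methyl group, and C9 carries the fluorophenyl ring. In the drawing, C7-C3 and C6-C3 break, C7-C1 and C9-C6 rise to double bonds, and C1-C9 drops to a single bond. C3 leaves with O4 as carbon monoxide. As drawn, from left to right, this step is a cheletropic loss of carbon monoxide from a cyclic ketone to a diene.

The forecaster reasoned that two ring bonds would have to break against the gain of a stable triple bond. The forecaster argued that the emerging diene should gain conjugation with the aryl ring on C9. The secondary carbon C7 should tolerate partial radical character at the transition state better than the primary carbon C6. The forecaster concluded that the barrier should stay toward the lower end of the range it had in mind. Both breaking bonds should be stretched well beyond a single bond and should stop short of separation. The forecaster expected C7-C3 to be the more elongated of the two, since the methyl-bearing carbon should let go first. The forecaster thought the aryl-bearing end of the diene should already be stabilized through the pi bond between C1 and C9. The forecaster judged that a barrier much larger than the reaction energy should put the transition state roughly midway along the path.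

The ring of the reactant starts with C7-C3 measuring 1.54 Å at the reactant end of the path and C6-C3 measuring 1.53 Å. The saddle point has C7-C3 measuring 2.13 Å at the transition state. The forecast of 2.25 Å for C7-C3 is 0.12 Å longer than the calculated value and counts as a hit. At the other side of the ketone carbon, the optimised structure has C6-C3 measuring 2.15 Å. The forecast of 2.10 Å for C6-C3 is 0.05 Å shorter than the calculated value and counts as a hit. The saddle point carries a single imaginary frequency of 496i cm-1. Within that mode, C7-C3 makes up 49% of the stretching of the two breaking bonds in the imaginary mode, and C6-C3 makes up 51% of the stretching of the two breaking bonds in the imaginary mode.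

Next comes the bonding, where charges are IAO charges and bond orders are Wiberg bond orders in the IAO basis, at B3LYP-D3(BJ)/def2-SVP. The breaking pair shows C7-C3 with a bond order of 0.39 at the transition state and C6-C3 with a bond order of 0.39. The carbon chain of the diene shows C7-C1 with a bond order of 1.40, C9-C6 with a bond order of 1.38 and C1-C9 with a bond order of 1.38. The departing unit shows C3-O4 with a bond order of 2.25. On average the two breaking bonds stand at 60% of their change in bond order. The path has a synchronicity of 1.00 at the transition state, and along the path the bonds change in one stage. The blind forecast that the transition state would be central holds: the saddle point is central. At the ketone carbon, the path runs from a charge of 0.39 e on C3 at the reactant end of the path to a charge of 0.19 e on C3 at the transition state.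

The energies remain. Barriers are counted from the reactant at its lowest located minimum; unless something else is named they are given in electronic energy, in the gas phase, at ωB97M-V/def2-TZVP//B3LYP-D3(BJ)/def2-SVP. For the whole step the calculation has a reaction energy in electronic energy between the separate, relaxed molecules of the two sides at ωB97M-V/def2-TZVP//B3LYP-D3(BJ)/def2-SVP in the gas phase that comes to 27.7 kcal/mol. Going from the gas phase to the SMD (solvation model based on density) continuum model of toluene at B3LYP-D3(BJ)/def2-SVP, in electronic energy, raises the barrier, counted from the reactant at its lowest located minimum, by 2.5 kcal/mol. Going from the gas phase to the SMD (solvation model based on density) continuum model of acetonitrile at B3LYP-D3(BJ)/def2-SVP, in electronic energy, raises the barrier, counted from the reactant at its lowest located minimum, by 3.0 kcal/mol. The height of the barrier itself closes the account. Keeping the structures of the saddle point and of the minima on both sides as B3LYP-D3(BJ)/def2-SVP gave them, the barrier in electronic energy above the reactant at its lowest located minimum in the gas phase is 59.1 kcal/mol at B3LYP-D3(BJ)/def2-SVP, 58.8 kcal/mol at M06-2X/6-311+G(d,p), 66.3 kcal/mol at PBE0-D3(BJ)/def2-SVP, 67.4 kcal/mol at ωB97X-D/def2-SVP and 61.1 kcal/mol at ωB97M-V/def2-TZVP. The blind forecast of 44.0 kcal/mol for the barrier in electronic energy above the reactant at its lowest located minimum at ωB97M-V/def2-TZVP//B3LYP-D3(BJ)/def2-SVP in the gas phase lies 17.1 kcal/mol under the calculated value.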